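Notes to self, azide plus alkyne. Start with the drawing. The azide `C[Si](C)(C)[N:3]=[N+:1]=[N-:5]` carries a trimethylsilyl group on N3, at one end of the nitrogen chain; N1 sits in the middle with the formal plus charge, and N5 is the bare terminal nitrogen with the formal minus charge. The alkyne `CS[C:9]#[CH:4]` has two different ends as well: C9 bears a methylthio group through sulfur, and C4 bears a hydrogen.

Both paths start from the same two molecules. Each end of the azide has to find one end of the triple bond, and there are two ways of pairing them. On the substituted carbon at substituted nitrogen path, N3-C9 and N5-C4 are the new bonds, and the product is `CS[c:9]1[cH:4][n:5][n:1][n:3]1[Si](C)(C)C`, with the methylthio carbon C9 next to the silylated N3. On the substituted carbon at terminal nitrogen path, N3-C4 and N5-C9 are the new bonds, and the product is `CS[c:9]1[cH:4][n:3]([Si](C)(C)C)[n:1][n:5]1`, where C4 with its hydrogen sits next to N3 and C9 sits next to N5. In both products the silyl group stays on N3 and the methylthio group stays on C9; what differs is the neighbour each one gets. N3-N1, N1-N5 and C4-C9 stay bonded throughout. At each transition state the reacting atoms form a ring of five atoms.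

From the structures alone, what would one bet on? The forecaster reasoned that the sulfur lone pair would feed into the triple bond. It reasoned that this would make C4 the nucleophilic end of the alkyne. The forecaster thought that C4 would attack the far end of the azide, N5, and that C9 would then pair with N3. The forecaster expected a cost from setting the methylthio group beside the large silyl group in the forming ring. It judged that this cost would erode the electronic preference but would not overturn it. The forecaster expected that the substituted carbon at substituted nitrogen path would have the lower barrier.

For the energies, the level is ωB97M-V/def2-TZVP//B3LYP-D3(BJ)/def2-SVP in the gas phase and the energies are given in electronic energy, unless something else is named; a barrier is counted from the separated molecules. The blind forecast that the substituted carbon at substituted nitrogen path would have the lower barrier does not hold: the barrier in electronic energy above the separated molecules at ωB97M-V/def2-TZVP//B3LYP-D3(BJ)/def2-SVP in the gas phase on the substituted carbon at terminal nitrogen path, 20.6 kcal/mol, and that on the substituted carbon at substituted nitrogen path, 20.7 kcal/mol, are about the same.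

Now the saddle points, one at a time. Bond orders are Wiberg bond orders in the IAO basis, at B3LYP-D3(BJ)/def2-SVP. Take the pairing of N3 with C9 and N5 with C4: the optimised structure has lengths of 2.19 Å for N3-C9 and 2.09 Å for N5-C4 at the transition state of the substituted carbon at substituted nitrogen path. How far have these two forming bonds come? At the transition state of the substituted carbon at substituted nitrogen path, N5-C4 and N3-C9 are about equally far along. Swap the partners, with N3 meeting C4 and N5 meeting C9, and the saddle point has lengths of 2.09 Å for N3-C4 and 2.25 Å for N5-C9 at the transition state of the substituted carbon at terminal nitrogen path.

Next, the position of the two saddle points along the reaction: the transition state is early in both paths. Set side by side, the two paths are about the same in the mean share of their change in bond order that the two forming bonds have made and the synchronicity, all at the transition state.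

Back to the two barriers at the reference level of these notes. The barrier in electronic energy above the separated molecules at ωB97M-V/def2-TZVP//B3LYP-D3(BJ)/def2-SVP in the gas phase of the substituted carbon at substituted nitrogen path and that of the substituted carbon at terminal nitrogen path lie 0.1 kcal/mol apart, which counts as about the same. The substituted carbon at terminal nitrogen path and the substituted carbon at substituted nitrogen path lie too close to name a winner.

On the product side, the reaction energy in electronic energy between the separate, relaxed molecules of the two sides at ωB97M-V/def2-TZVP//B3LYP-D3(BJ)/def2-SVP in the gas phase on the substituted carbon at terminal nitrogen path, -66.9 kcal/mol, and that on the substituted carbon at substituted nitrogen path, -66.3 kcal/mol, are about the same.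

A second pair of barriers comes from the method that produced the geometries. The barrier in electronic energy above the separated molecules at B3LYP-D3(BJ)/def2-SVP in the gas phase on the substituted carbon at substituted nitrogen path, 14.0 kcal/mol, is lower than that on the substituted carbon at terminal nitrogen path, 15.3 kcal/mol.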